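The step as drawn: `CCCCC[C@H](C#CC#CCO)[OH:6].CN(C)c1cc[n+:7]([C:5](C)=O)cc1.C[C:3](=O)[O-:4]>>CCCCC[C@H](C#CC#CCO)[O:6][C:5](C)=O.C[C:3](=O)[OH:4].CN(C)c1cc[n:7]cc1`. The first thing the forecaster pictured was the acetate tugging at the hydroxyl group of the substrate while O6 came in on C5. The forecaster was given the drawings, the changing bonds, the method and what was asked, but no number. It reasoned that the acetate would give O6 the character of an alkoxide as H6 shifted toward O4. It thought C5 would be very electrophilic because of the formal charge on the ring nitrogen. The forecaster expected the dimethylamino group to soften this somewhat by donating into the ring. Against this, the forecaster reasoned that in the gas phase the partners would begin as a tightly bound ion pair. That strong attraction should make the reactant minimum low, so part of the driving force would be lost in reaching the transition state. The forecaster judged the two sides against each other and named a figure for the barrier. It thought C5-N7 long and weak in the acetyl dimethylaminopyridinium and expected it to stretch at the transition state. For O6-C5 the forecaster reasoned that anionic character on the oxygen would let it bind at a fairly short distance while the neutral pyridine departed. It assumed that the two partial bonds would be of similar length.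

Back to the drawing. In the reactants H6 sits on O6, the acetyl group is attached to N7 through C5, N7 bears the positive charge and O4 the negative one. In the products O6 is bonded to C5, the former H6 is bonded to O4, and neither N7 nor O4 bears a charge. The O6-C5 and H6-O4 bonds form, and the C5-N7 and O6-H6 bonds break. The hydroxyl group at the far end of the diyne chain and the stereocentre beside O6 are drawn unchanged.

The drawing shows an acyl transfer from an acyl pyridinium ion to an alcohol, with a carboxylate taking the proton. The origin of both geometries and energies is OrbMol v2, which is a neural network potential. The potential was fitted to ωB97M-V with def2-TZVPD. A small network taught on like steps at the potential's target DFT level corrected each electronic energy. Barriers count from the starting minimum, in gas-phase electronic energy; at the start of the path the molecules form a single complex.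

Energy comes first. This step has a -16.1 kcal/mol reaction energy between the minima at either end, with the products together as one complex. For the climb, the calculation returns an activation barrier of 3.2 kcal/mol. The blind forecast of 10.0 kcal/mol for the barrier ended up 6.8 kcal/mol too high. The start is one located arrangement of the partners, in one conformer, which need not be the lowest.

Now to H6. The reactants have O6-H6 of length 1.02 Å at the path's reactant end. The computed saddle point has O6-H6 at 1.23 Å at the saddle point and an H6-O4 distance of 1.18 Å at the transition state. The acetic acid in the products has an H6-O4 length of 0.98 Å at the end of the path. GFN2-xTB supplied the bond orders, of Wiberg's kind. In those terms the hydrogen's two partners show an O6-H6 bond order of 0.37 at the transition state and an H6-O4 bond order of 0.46. The acetate's own carbon-oxygen link shows a C3-O4 bond order of 1.33.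

At the acyl carbon, the incoming oxygen sits at an O6-C5 distance of 2.06 Å at the saddle point. The guess of 1.75 Å for O6-C5 proved 0.31 Å too short. That contact carries an O6-C5 bond order of 0.25. The ester group in the products has O6-C5 at 1.37 Å at the product end of the path.

For the ring nitrogen, the computed saddle point has a C5-N7 bond order of 0.84 at the saddle. The bond measures a C5-N7 distance of 1.48 Å at the path's reactant end against a C5-N7 distance of 1.52 Å at the saddle. The guess of 1.80 Å for C5-N7 proved 0.28 Å too long. Electronic energies contain no zero-point energy, while a hydrogen moves in this step. At the end of this path the pyridine has left the carbon; a shallow tetrahedral adduct on the way is not ruled out at the reference level.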